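`CC(C)(C)[C@H:5](C)[c:9]1[n:6][o:2][c:1](=O)[o:7]1`

C5-N6 forms, C5-C9 breaks, N6-O2 breaks and C1-O7 breaks in this drawing: `CC(C)(C)[C@H:5](C)[c:9]1[n:6][o:2][c:1](=O)[o:7]1>>CC(C)(C)[C@H:5](C)[N:6]=[C:9]=[O:7].O=[C:1]=[O:2]`. The step drawn here, read from left to right, is a loss of carbon dioxide from a dioxazolone to an isocyanate (the Lossen type). The left side is a single molecule, a five-membered ring with a branched alkyl side chain. The ring atoms are C9, N6, O2, C1 and O7 in that order, and C1 bears a carbonyl oxygen outside the ring. The side chain is attached to C9 through C5, a stereocentre that carries a hydrogen, a methyl group and a tert-butyl group. The right side holds two molecules. One is the isocyanate, whose isocyanate group is made up of N6, C9 and O7. The other is carbon dioxide, made up of C1, O2 and the former carbonyl oxygen. C9-O7 rises to a double bond in the isocyanate, and O2-C1 rises to a double bond in carbon dioxide. In the drawing, N6 stands at C5 in the place that C9 holds in the reactant, under the same stereo mark. Energies, geometries and harmonic frequencies alike come from B3LYP-D3(BJ)/def2-SVP, gas phase; throughout this class one molecule becomes two; a reaction energy here is the product side's energy less the reactant side's, taken between the separate, relaxed molecules of the two sides. The electronic reaction energy of this step, -40.8 kcal/mol, becomes -43.5 kcal/mol with zero-point energy: the correction amounts to -2.7 kcal/mol. Every vibration keeps some energy even at absolute zero, its zero-point energy; where one molecule splits, some of its vibrations turn into translation and rotation of the two parts, which takes from the product side's zero-point energy. Leaving the class aside and counting all 8,144 computed steps in which one molecule becomes two, none larger than 24 non-hydrogen atoms, the median of the corrections is -3.8 kcal/mol and four in five fall between -5.0 kcal/mol and -2.4 kcal/mol; for a step whose class is not counted, that gives: electronic reaction energy less 3.8 kcal/mol, margin 1.4 kcal/mol. Set apart as this class, 256 counted steps show a median correction of -2.6 kcal/mol, with -2.8 kcal/mol to -2.5 kcal/mol for four in five; the step told here stands inside that range. The class's rule gives a further step's reaction energy with zero-point energy as its electronic reaction energy less 2.6 kcal/mol, give or take 0.2 kcal/mol, as far as that range reaches from the median; a margin here is on the correction alone, not on the reaction energy's own accuracy. Worked on this step, the rule by the count of molecules gives -44.6 kcal/mol; computed: -43.5 kcal/mol; 1.1 kcal/mol apart, inside the count's margin of 1.4 kcal/mol. The class's rule yields -40.8 kcal/mol less 2.6 kcal/mol, that is -43.4 kcal/mol, and leaves 0.1 kcal/mol to the computed -43.5 kcal/mol: inside the class's margin of 0.2 kcal/mol; the nearer estimate is the class's.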